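What barrier and what reaction energy does each level of theory give for the step `FC(F)(F)[C:5]1=[C:4](c2ccncc2)[C@H:6]2CC[C@@H:7]1[C:9]2=[O:3]>>[O+:3]#[C-:9].FC(F)(F)[C:5]1=[CH:7]CC[CH:6]=[C:4]1c1ccncc1`?

C6-C9 and C7-C9 are the two bonds that break, and no new bond forms between atoms that were apart. C6-C4 rises to a double bond, C5-C7 rises to a double bond, C4-C5 drops to a single bond, and C9-O3, the double bond of the ketone, ends as the triple bond of carbon monoxide. As drawn, from left to right, this step is a cheletropic loss of carbon monoxide from a cyclic ketone to a diene.

The structures show what has to happen. In the reactant, C9 carries O3 and bridges C6 and C7. These two carbons are also linked by two methylene groups and by the C4-C5 double bond, where C5 bears the trifluoromethyl group and C4 the pyridine ring. Once C9 departs with O3, a six-membered ring remains, made up of C4, C5, C7, the two methylene carbons and C6.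

The saddle point and the minima on both sides were optimised at B3LYP-D3(BJ)/def2-SVP, and every other level here is a single point on those geometries. Three things are open. How high is the barrier at the level of the geometries? What shift does each other level bring? What reaction energy belongs to each level?

Unless something else is named, an energy here is an electronic energy at B3LYP-D3(BJ)/def2-SVP in the gas phase, and a barrier is counted from the reactant at its lowest located minimum. For the level of the geometries, the step has a barrier in electronic energy above the reactant at its lowest located minimum at B3LYP-D3(BJ)/def2-SVP in the gas phase that comes to 34.7 kcal/mol. Between reactant and products, the calculation gives an 11.9 kcal/mol reaction energy in electronic energy between the separate, relaxed molecules of the two sides at B3LYP-D3(BJ)/def2-SVP in the gas phase.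

The single points come next, and the two levels that share a name and differ in basis set stand at the end. On the same structures, the step then has a barrier in electronic energy above the reactant at its lowest located minimum at M06-2X/6-31G(d)//B3LYP-D3(BJ)/def2-SVP in the gas phase that comes to 35.8 kcal/mol. Set against B3LYP-D3(BJ)/def2-SVP, M06-2X/6-31G(d)//B3LYP-D3(BJ)/def2-SVP raises the barrier, counted from the reactant at its lowest located minimum, by 1.2 kcal/mol, both in electronic energy in the gas phase. Beside that barrier stands a 10.1 kcal/mol reaction energy in electronic energy between the separate, relaxed molecules of the two sides at M06-2X/6-31G(d)//B3LYP-D3(BJ)/def2-SVP in the gas phase.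

The next single point assigns the step a barrier in electronic energy above the reactant at its lowest located minimum at ωB97M-V/def2-TZVP//B3LYP-D3(BJ)/def2-SVP in the gas phase that comes to 37.3 kcal/mol. Set against B3LYP-D3(BJ)/def2-SVP, ωB97M-V/def2-TZVP//B3LYP-D3(BJ)/def2-SVP raises the barrier, counted from the reactant at its lowest located minimum, by 2.6 kcal/mol, both in electronic energy in the gas phase. For reactant and products, this single point has a 7.6 kcal/mol reaction energy in electronic energy between the separate, relaxed molecules of the two sides at ωB97M-V/def2-TZVP//B3LYP-D3(BJ)/def2-SVP in the gas phase.

One name remains, with two basis sets. With the first of them, the step has a barrier in electronic energy above the reactant at its lowest located minimum at ωB97X-D/6-311+G(d,p)//B3LYP-D3(BJ)/def2-SVP in the gas phase that comes to 40.0 kcal/mol. Set against B3LYP-D3(BJ)/def2-SVP, ωB97X-D/6-311+G(d,p)//B3LYP-D3(BJ)/def2-SVP raises the barrier, counted from the reactant at its lowest located minimum, by 5.3 kcal/mol, both in electronic energy in the gas phase. The products of the step then stand at an 11.3 kcal/mol reaction energy in electronic energy between the separate, relaxed molecules of the two sides at ωB97X-D/6-311+G(d,p)//B3LYP-D3(BJ)/def2-SVP in the gas phase.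

With the second basis set, the calculation assigns the step a barrier in electronic energy above the reactant at its lowest located minimum at ωB97X-D/def2-TZVP//B3LYP-D3(BJ)/def2-SVP in the gas phase that comes to 40.0 kcal/mol. Set against B3LYP-D3(BJ)/def2-SVP, ωB97X-D/def2-TZVP//B3LYP-D3(BJ)/def2-SVP raises the barrier, counted from the reactant at its lowest located minimum, by 5.3 kcal/mol, both in electronic energy in the gas phase. The last entry for reactant and products is a 10.4 kcal/mol reaction energy in electronic energy between the separate, relaxed molecules of the two sides at ωB97X-D/def2-TZVP//B3LYP-D3(BJ)/def2-SVP in the gas phase.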